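`C[c:2]1[n:8][n:10][cH:5][n:1][n:11]1.C[C:9](C)=[CH2:6]>>C[C@:2]12[N:8]=[N:10][C@H:5]([N:1]=[N:11]1)[CH2:6][C:9]2(C)C`

`C[c:2]1[n:8][n:10][cH:5][n:1][n:11]1.CC(=O)N(C)[C:9](C)=[CH2:6]>>CC(=O)N(C)[C@:9]1(C)[C@@:2]2(C)[N:8]=[N:10][C@H:5]([N:1]=[N:11]2)[CH2:6]1`

The pair shown is made of two reactions of a single class: each time, from left to right as drawn, a Diels-Alder reaction of an azine with an alkene or allene.

One group on C9 separates the two reactions: the methyl member has a methyl group there, the acetyl(methyl)amino member an acetyl(methyl)amino group, and in both C9 carries a methyl group besides. The left-hand side of each reaction holds two molecules. The one they share is a six-membered ring of four nitrogen and two carbon atoms, running C2, N8, N10, C5, N1, N11, with a methyl group on C2 and a hydrogen on C5. The other is an alkene whose double bond joins C9 to the methylene end C6. The right-hand side of each reaction holds one bicyclic molecule, with C2 and C5 as bridgeheads linked by three bridges of two atoms: N8-N10, N1-N11 and C9-C6. Two bonds form, C2-C9 and C5-C6. C9-C6 drops to a single bond. In the six-membered ring, C2-N8, C2-N11, N10-C5 and N1-C5 each drop to a single bond, while N8-N10 and N11-N1 each rise to a double bond. The changed group stands directly on C9 on both sides: its nitrogen atom is bonded to that carbon, an atom whose bonds change, and the acetyl group and a methyl group are bonded to that nitrogen. On the right-hand side C9 is bonded to C2 and C6, and the group stands next to both.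

Which member has the lower, that is the more negative, reaction energy is said only for differences above 1.0 kcal/mol; both reaction energies are defined alike: the difference between the separate, relaxed molecules of the two sides, with the left-hand side subtracted; the same structures, those optimised at B3LYP-D3(BJ)/def2-SVP, are used at both levels; gas phase and electronic energy are common to the four reaction energies.

At B3LYP-D3(BJ)/def2-SVP, -19.8 kcal/mol is computed as the reaction energy of the methyl member, -13.1 kcal/mol as that of the acetyl(methyl)amino member: a difference of 6.7 kcal/mol, and the methyl member lies lower.

The methyl member's reaction energy at B3LYP-D3(BJ)/def2-TZVP amounts to -14.3 kcal/mol, the acetyl(methyl)amino member's to -6.6 kcal/mol: the methyl member is lower in reaction energy by 7.7 kcal/mol.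

On paper, the acetyl(methyl)amino member's reaction forwards and the methyl member's backwards add up to an exchange, whose energy is the acetyl(methyl)amino member's reaction energy less the methyl member's.

From B3LYP-D3(BJ)/def2-SVP to B3LYP-D3(BJ)/def2-TZVP, +5.5 kcal/mol is the shift of the methyl member's reaction energy and +6.5 kcal/mol that of the acetyl(methyl)amino member's; the difference was +6.7 kcal/mol and becomes +7.7 kcal/mol: a change of 1.0 kcal/mol.

For 319 counted pairs from 277 reactions of the class, a pair's difference changes by a median of 0.6 kcal/mol, against 5.9 kcal/mol for a reaction energy alone, both as sizes; in eight pairs out of ten the change is 1.2 kcal/mol or less; a lower member can be named at B3LYP-D3(BJ)/def2-SVP in 233 pairs: at B3LYP-D3(BJ)/def2-TZVP the same member is lower in 206, the other in none, and the call is too close in 27; the pairs counted for the class include this pair.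

If a pair is a new one of this class, no correction is applied: the difference at B3LYP-D3(BJ)/def2-SVP is taken over at B3LYP-D3(BJ)/def2-TZVP, and eight times out of ten that misses by 1.2 kcal/mol or less; the ranking is kept in 206 of 233 ranked pairs; single reaction energies are shifted at least twice as much, 5.9 kcal/mol against 0.6 kcal/mol in the median; the counts compare one setting with the other and give no verdict on either level.

Held against that rule, this pair's difference changes by 1.0 kcal/mol, within the rule's 1.2 kcal/mol; and the methyl member keeps the lower reaction energy from B3LYP-D3(BJ)/def2-SVP to B3LYP-D3(BJ)/def2-TZVP.

How often such an estimate holds was counted on some computed cases of the class; for further cases it may hold less often.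

B3LYP-D3(BJ)/def2-TZVP puts the reaction energies too high: on the same geometries ωB97M-V/def2-TZVP gives -23.6 kcal/mol for the methyl member and -16.8 kcal/mol for the acetyl(methyl)amino member.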